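Start with what the forecaster could see: the structures, the bonds that change, a level and a medium, and no number of the calculation. The drawing in front of it ran `CC[N+:6](=[CH2:5])[O-:3].FC(F)C[C:8]#[CH:2]>>CC[N:6]1[CH2:5][C:8](CC(F)F)=[CH:2][O:3]1`. The step drawn here, read from left to right, is a 1,3-dipolar cycloaddition of a nitrone to an alkyne. Partner A is `[CH2:5]=[N+:6]([O-:3])CC`, which bears O3, C5 and N6, and partner B is `[CH:2]#[C:8]CC(F)F`, which bears C2 and C8.

What does the drawing fix? C5 is the methylene end of partner A, and N6 carries the ethyl group and O3. C8 is the inner alkyne carbon of partner B and carries the difluoroethyl group, while C2 is the terminal carbon and carries a hydrogen. Two bonds form, C5-C8 and O3-C2, and the ring that closes has five atoms: N6, C5, C8, C2 and O3. C5-N6 drops to a single bond. C8-C2, a triple bond in partner B, is a double bond in the product. The drawing leaves open what a sceptic has to ask: how high the barrier stands, how long the two new bonds are at the saddle point, and how far along the path that point lies.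

The forecaster thought that the alkyne would react a little less readily than an alkene toward a nitrone. It assumed that the complex of the two partners would be shallow. From these two thoughts the forecaster inferred a figure for the barrier. The forecaster expected both forming distances to be still long at the saddle point, and it guessed a figure for each. The forecaster reasoned that the two pi systems would be redirected into two sigma bonds. It judged that the transition state would be central.

Before any height can mean something, its terms have to be fixed. The setting, unless another is named: electronic energy, ωB97M-V/def2-TZVP//B3LYP-D3(BJ)/def2-SVP, the gas phase, with a barrier measured from the complex of the two partners. How much energy separates the two ends of the step? The calculation arrives at a reaction energy of -44.7 kcal/mol at ωB97M-V/def2-TZVP//B3LYP-D3(BJ)/def2-SVP in the gas phase, in electronic energy, between the minima at the two ends of the path. Does a surrounding continuum touch the height of the pass? Going from the gas phase to the SMD (solvation model based on density) continuum model of toluene at B3LYP-D3(BJ)/def2-SVP, in electronic energy, raises the barrier, counted from the separated molecules, by 2.0 kcal/mol. Going from the gas phase to the SMD (solvation model based on density) continuum model of acetonitrile at B3LYP-D3(BJ)/def2-SVP, in electronic energy, raises the barrier, counted from the separated molecules, by 3.6 kcal/mol. And how much does the height depend on the method chosen? The barrier in electronic energy above the complex of the two partners in the gas phase, always with the saddle point and the minima on both sides as optimised at B3LYP-D3(BJ)/def2-SVP, comes to 15.2 kcal/mol at B3LYP-D3(BJ)/def2-SVP, 15.7 kcal/mol at PBE0-D3(BJ)/def2-TZVP, 17.0 kcal/mol at ωB97X-D/def2-SVP, 20.1 kcal/mol at ωB97X-D/def2-TZVP and 18.6 kcal/mol at ωB97M-V/def2-TZVP. The blind forecast of 15.5 kcal/mol for the barrier in electronic energy above the complex of the two partners at ωB97M-V/def2-TZVP//B3LYP-D3(BJ)/def2-SVP in the gas phase lies 3.1 kcal/mol under the calculated value.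

Next comes the geometry of the saddle point, and here each forming bond has to be taken on its own. The optimised structure has C5-C8 at 2.18 Å at the transition state. The forecast of 2.25 Å for C5-C8 is 0.07 Å longer than the calculated value and counts as a hit. Across the oxygen end of the ring, the calculation finds O3-C2 at 2.11 Å. The forecast of 2.18 Å for O3-C2 is 0.07 Å longer than the calculated value and counts as a hit. A length wants its end point for comparison. The ring closes at C5-C8 at 1.51 Å at the product end of the path, with O3-C2 at 1.36 Å.

Lengths are one measure of position, and bond orders are another. The charges are IAO charges and the bond orders are of Wiberg's kind, in the IAO basis, at B3LYP-D3(BJ)/def2-SVP. What do the forming bonds carry at the saddle point? The calculation assigns a bond order of 0.34 for C5-C8 at the transition state and a bond order of 0.33 for O3-C2. The old framework of the partners stands at a bond order of 1.40 for C5-N6, a bond order of 2.49 for C8-C2 and a bond order of 1.23 for N6-O3.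

Has charge moved between the partners by this point? Partner A has given up 0.05 e of charge at the transition state, and partner B has taken up 0.05 e of charge at the transition state. At the oxygen, the path opens with a charge of -0.52 e on O3 at the reactant end of the path and comes to a charge of -0.43 e on O3 at the transition state. Which frontier pair lies closer in energy? The gap from the HOMO of partner A to the LUMO of partner B at B3LYP-D3(BJ)/def2-SVP, 6.8 eV, is smaller than the gap from the HOMO of partner B to the LUMO of partner A at B3LYP-D3(BJ)/def2-SVP, 7.1 eV. Is there a stop anywhere along the way? The path has a single stage.

That leaves position, and position asks how far each forming bond has travelled. C5-C8 has covered 34% of the way to its product bond order at the transition state, and O3-C2 has covered 30% of the way to its product bond order. The two bonds show a synchronicity of 0.93 at the transition state. On average the two forming bonds stand at 32% of their change in bond order at the transition state. The blind forecast that the transition state would be central does not hold: the saddle point is early.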